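How high is the barrier to turning the acetyl group on this piperidine amide? Here is the drawing to work from: `[CH2:4]1C[C@@H]([C@@H](C(=O)OC)[CH2:3][N:2]1[C:6](=[O:1])[CH3:5])c1ccc(Cl)cc1`. In the ring, N2 is bonded to C3 and C4, and outside the ring it carries the acetyl carbon C6, which holds O1 and methyl C5. A methyl ester sits on the ring carbon next to C3, and a para-chlorophenyl group sits on the neighbouring ring carbon. The moving part is C6-N2. The motion is a rotation about the bond from carbon to nitrogen of a tertiary amide. The acetyl group swings over the ring nitrogen, and no bond forms or breaks along the way. The source of both geometries and energies is OrbMol v2, a neural network potential.

Before seeing any number, the forecaster reasoned that the nitrogen lone pair, delocalised into the carbonyl, gave C6-N2 partial double character, and that turning the bond broke this overlap, leaving lost resonance as most of the barrier. It pictured N2 pyramidalising at the saddle, with its lone pair pointing roughly away from O1 on the lower route. Methyl C5 pressing against a ring methylene seemed to add some ground-state strain, which took the barrier below that of a formamide, and the isolated gas-phase molecule, lacking any surroundings to stabilise its more polar planar form, took it down a little further. The forecaster judged C3, next to the ester-bearing carbon, slightly more crowded than C4, with C3 facing C5 at the start and C4 facing C5 at the end. It therefore treated the start as the more congested form, yet still placed the two rotamers very near each other in energy and considered the remote substituents too far away to matter much. Finally, it pictured the axis stretching at the saddle towards a single bond to a pyramidal nitrogen.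

Now for the calculation, energies first. Counting starts at the starting form, with gas-phase electronic energy. The turn costs a 15.0 kcal/mol barrier. A single initial conformer lies behind the barrier. The end minus the start comes to 0.1 kcal/mol, and the two count as level. Next, follow the turn through the atoms around the axis. The side of O1 is held by C4 in the first minimum and by C3 in the second minimum. The dihedral angle O1-C6-N2-C3 is about -175° in the first minimum, 61° at the transition state and about 0° in the second minimum. The torsion angle O1-C6-N2-C4 reads -61° in the transition structure, against about -5° in the first minimum and about 175° in the second minimum. At the saddle point both groups on N2 lean toward O1, one on each face of the carbonyl plane. The total of the bond angles around N2 is 359° in the first minimum, about 330° at the saddle and 360° in the second minimum. Only one of the two ways over the top was computed. On to the bonds at the carbonyl carbon. C6-N2 is 1.37 Å in the first minimum, 1.45 Å at the saddle and 1.37 Å in the second minimum. C6-O1 passes from 1.22 Å through 1.20 Å at the saddle point to 1.22 Å. C6-C5 passes from 1.51 Å in the first minimum to 1.50 Å in the transition state and to 1.51 Å in the second minimum. The potential approximates ωB97M-V/def2-TZVPD. Time to score the forecast. On the barrier the forecaster offered 15.5 kcal/mol, which is 0.5 kcal/mol too high. The forecast of 1.45 Å for the axis at the transition state met the computed value.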